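When people quote "the barrier" for this step, which number do they mean?

Start with the drawing, because the answer needs a step to talk about: `CC[C:6](=O)[N:9](C)/[CH:5]=[N:8]/c1ccccc1F>>CC[C:6](=O)[N:8](c1ccccc1F)/[CH:5]=[N:9]/C`. On the left, C6 is a carbonyl carbon carrying an ethyl group, and it is bonded to N9. N9 also bears a methyl group and is joined to C5, a carbon with one hydrogen. C5 is double-bonded to N8, and N8 carries a phenyl ring with a fluorine on the ring carbon next to the point of attachment. On the right, C6 sits on N8. The C6-N8 bond forms and the C6-N9 bond breaks. The N9-C5 bond rises to a double bond, and the C5-N8 bond drops to a single bond.

The step drawn here, read from left to right, is a 1,3-shift of an acyl group between the two nitrogens of an amidine.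

Here is what a blind forecaster expected from these structures alone. The forecaster pictured N8 attacking C6 through a tight cyclic arrangement of C6, N9, C5 and N8. It reasoned that this tight arrangement and the amide conjugation lost on the way would both cost energy. The aryl group on N8 should make that nitrogen a weaker nucleophile, and the fluorine should add a further penalty. The forecaster judged that acyl, aryl and the carbon arm on one nitrogen would push the fluorinated ring out of conjugation. The lone pair of N8 would have to serve both the carbonyl and the ring. The alkyl nitrogen might give some energy back, but the forecaster concluded that this gain would fall short, so the step should be uphill.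

Now to your question, which begins with a convention. As a convention, unless something else is named, barriers are counted from the reactant at its lowest located minimum and given in electronic energy, in the gas phase, at ωB97M-V/def2-TZVP//B3LYP-D3(BJ)/def2-SVP. The calculation gives a 38.9 kcal/mol barrier in electronic energy above the reactant at its lowest located minimum at ωB97M-V/def2-TZVP//B3LYP-D3(BJ)/def2-SVP in the gas phase. On the height of the climb, the blind forecast of 31.0 kcal/mol for the barrier in electronic energy above the reactant at its lowest located minimum at ωB97M-V/def2-TZVP//B3LYP-D3(BJ)/def2-SVP in the gas phase proved 7.9 kcal/mol too low.

That is the bare electronic number, and the saddle point can be quoted in other kinds of energy too. Next comes a 37.0 kcal/mol barrier in electronic energy with zero-point energy above the reactant at its lowest located minimum at ωB97M-V/def2-TZVP//B3LYP-D3(BJ)/def2-SVP in the gas phase. Enthalpy brings a 37.0 kcal/mol barrier in enthalpy above the reactant at its lowest located minimum at ωB97M-V/def2-TZVP//B3LYP-D3(BJ)/def2-SVP in the gas phase. With free energy we reach a 37.2 kcal/mol barrier in free energy (harmonic, 1 atm) above the reactant at its lowest located minimum at ωB97M-V/def2-TZVP//B3LYP-D3(BJ)/def2-SVP in the gas phase. Treating the low modes after Grimme gives a 37.2 kcal/mol barrier in free energy (low modes after Grimme, 1 atm) above the reactant at its lowest located minimum at ωB97M-V/def2-TZVP//B3LYP-D3(BJ)/def2-SVP in the gas phase.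

One more choice remains. For a dissolved species, the standard state of a free energy is the fixed reference concentration at which that species is counted. The harmonic treatment then yields a 37.2 kcal/mol barrier in free energy (harmonic, 1 M) above the reactant at its lowest located minimum at ωB97M-V/def2-TZVP//B3LYP-D3(BJ)/def2-SVP in the gas phase. The Grimme treatment yields a 37.2 kcal/mol barrier in free energy (low modes after Grimme, 1 M) above the reactant at its lowest located minimum at ωB97M-V/def2-TZVP//B3LYP-D3(BJ)/def2-SVP in the gas phase.

That leaves the place where the step leads. The path has a reaction energy of 6.8 kcal/mol in electronic energy between the minima at the two ends of the path at B3LYP-D3(BJ)/def2-SVP in the gas phase. The step shows a reaction energy of 5.2 kcal/mol in electronic energy between the minima at the two ends of the path at ωB97M-V/def2-TZVP//B3LYP-D3(BJ)/def2-SVP in the gas phase. The two species have a reaction energy of 3.6 kcal/mol in electronic energy between the reactant and the product, each at its lowest located minimum at ωB97M-V/def2-TZVP//B3LYP-D3(BJ)/def2-SVP in the gas phase. The blind forecast of 2.0 kcal/mol for the reaction energy in electronic energy between the reactant and the product, each at its lowest located minimum at ωB97M-V/def2-TZVP//B3LYP-D3(BJ)/def2-SVP in the gas phase proved 1.6 kcal/mol too low, which counts as a hit.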